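`CN(C)C(=O)[CH:7]=[N+:3]=[N-:8].NC(=O)[CH:4]=[CH2:2]`

Two bonds have to be made in this step: C7-C4 forms and N8-C2 forms. No bond of either drawn partner is broken outright. The diazo compound `CN(C)C(=O)[CH:7]=[N+:3]=[N-:8]` carries a dimethylamide group on C7, which is joined through N3 to the terminal N8. The alkene `[CH2:2]=[CH:4]C(N)=O` carries a primary amide group on C4, next to the methylene end C2. In the product `CN(C)C(=O)[C@@H]1N=NC[C@@H]1C(N)=O` the two amide-bearing carbons are neighbours in a five-membered ring. Written with its labels, the step is `CN(C)C(=O)[CH:7]=[N+:3]=[N-:8].NC(=O)[CH:4]=[CH2:2]>>CN(C)C(=O)[C@@H:7]1[N:3]=[N:8][CH2:2][C@@H:4]1C(N)=O`. At the saddle point the reacting atoms form a ring of five atoms.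

How high is the barrier of this ring closure? And what does that question mean, when one saddle point can be quoted against different starting points, at different levels and in different media? A convention is needed before any value is given: what follows is electronic energy at ωB97M-V/def2-TZVP on geometries from B3LYP-D3(BJ)/def2-SVP in the gas phase wherever nothing else is named, with each barrier counted from the separated molecules.

Under that convention the calculation gives a barrier of 14.2 kcal/mol in electronic energy above the separated molecules at ωB97M-V/def2-TZVP//B3LYP-D3(BJ)/def2-SVP in the gas phase.

From where else can the count start? For the same saddle point one also obtains a barrier of 20.2 kcal/mol in electronic energy above the complex of the two partners at ωB97M-V/def2-TZVP//B3LYP-D3(BJ)/def2-SVP in the gas phase. How far apart do the two zeros lie at the level of the geometries? There, counted from the complex of the two partners the barrier in electronic energy at B3LYP-D3(BJ)/def2-SVP in the gas phase is 10.2 kcal/mol higher than counted from the separated molecules. The depth of the complex is no sharp number here: in a double-zeta basis close partners borrow each other's basis functions, and that lowers both the complex and the transition state by a few kcal/mol against the separated molecules.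

What do other levels make of the same geometries? Set side by side, on the geometries optimised at B3LYP-D3(BJ)/def2-SVP, the saddle point's and those of the minima on both sides, the barrier in electronic energy above the separated molecules in the gas phase comes to 7.1 kcal/mol at B3LYP-D3(BJ)/def2-SVP, 12.7 kcal/mol at M06-2X/6-311+G(d,p), 9.5 kcal/mol at M06-2X/6-31G(d), 11.1 kcal/mol at PBE0-D3(BJ)/def2-TZVP and 14.2 kcal/mol at ωB97M-V/def2-TZVP. Against the geometry's own level, going from B3LYP-D3(BJ)/def2-SVP to M06-2X/6-31G(d)//B3LYP-D3(BJ)/def2-SVP, in electronic energy in the gas phase, raises the barrier, counted from the separated molecules, by 2.4 kcal/mol. With the other basis for that functional, going from B3LYP-D3(BJ)/def2-SVP to M06-2X/6-311+G(d,p)//B3LYP-D3(BJ)/def2-SVP, in electronic energy in the gas phase, raises the barrier, counted from the separated molecules, by 5.6 kcal/mol. Likewise, going from B3LYP-D3(BJ)/def2-SVP to PBE0-D3(BJ)/def2-TZVP//B3LYP-D3(BJ)/def2-SVP, in electronic energy in the gas phase, raises the barrier, counted from the separated molecules, by 4.0 kcal/mol.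

The medium is the remaining variable treated here, with two continuum models for each of two solvents. For toluene, going from the gas phase to a conductor-like polarizable continuum model of toluene at B3LYP-D3(BJ)/def2-SVP, in electronic energy, raises the barrier, counted from the separated molecules, by 2.6 kcal/mol, and going from the gas phase to the SMD (solvation model based on density) continuum model of toluene at B3LYP-D3(BJ)/def2-SVP, in electronic energy, raises the barrier, counted from the separated molecules, by 2.0 kcal/mol. For acetonitrile, going from the gas phase to a conductor-like polarizable continuum model of acetonitrile at B3LYP-D3(BJ)/def2-SVP, in electronic energy, raises the barrier, counted from the separated molecules, by 5.1 kcal/mol, and going from the gas phase to the SMD (solvation model based on density) continuum model of acetonitrile at B3LYP-D3(BJ)/def2-SVP, in electronic energy, raises the barrier, counted from the separated molecules, by 4.0 kcal/mol.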